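Which ring do I get when `CS(=O)(=O)N=[N+]=[N-]` adds across the triple bond of `C#CCC(=O)OC`, and what does the calculation say about the two ways of doing it?

Start with the bonds, and read them off the labelled drawings. In `CS(=O)(=O)[N:8]=[N+:7]=[N-:4]` the chain of three nitrogens runs from N8, which carries the sulfonyl group, through the central N7 to the terminal N4. In `COC(=O)C[C:2]#[CH:3]` the triple bond joins C2, which carries the methylene group of the ester side chain, to C3, which carries a hydrogen. Two new bonds have to form, each between a carbon and a nitrogen at an end of the chain. No bond breaks in the drawing. C2-C3 stays in the ring, and N7-N4 stays in the ring as well.

The two ends of the azide can meet the two ends of the alkyne in two ways, and that is the fork. One pairing forms N8-C3 and N4-C2: `CS(=O)(=O)[N:8]=[N+:7]=[N-:4].COC(=O)C[C:2]#[CH:3]>>COC(=O)C[c:2]1[n:4][n:7][n:8](S(C)(=O)=O)[cH:3]1`. It puts the substituted carbon on the terminal nitrogen, and the product is `COC(=O)C[c:2]1[cH:3][n:8](S(C)(=O)=O)[n:7][n:4]1`. The other pairing forms N8-C2 and N4-C3: `CS(=O)(=O)[N:8]=[N+:7]=[N-:4].COC(=O)C[C:2]#[CH:3]>>COC(=O)C[c:2]1[n:8](S(C)(=O)=O)[n:7][n:4][cH:3]1`. It puts the substituted carbon on the substituted nitrogen, and the product is `COC(=O)C[c:2]1[cH:3][n:4][n:7][n:8]1S(C)(=O)=O`. Either drawn product is a five-membered ring of two carbons and three nitrogens, with the sulfonyl group on one ring nitrogen and the ester side chain on one ring carbon. The difference lies in the neighbours: N8 is bonded to C3 in one product and to C2 in the other.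

That leaves some questions open. How far have the new bonds come at each transition state? Do the two bonds of a path keep pace with each other? How high is each barrier, and what separates the two transition states?

To talk about the progress of a bond, we need a yardstick: bond orders are Wiberg bond orders in the IAO basis and charges are IAO charges, at B3LYP-D3(BJ)/def2-SVP. Along each path the computed order of C2-C3 goes down, and the computed order of N7-N4 goes down as well.

Now stand at the transition state of the pairing that forms N8-C3 and N4-C2. N8-C3 has covered 22% of the way to its product bond order at the transition state of the substituted carbon at terminal nitrogen path, and N4-C2 has covered 22% of the way to its product bond order. Does one of these two bonds run ahead of its partner? At the transition state of the substituted carbon at terminal nitrogen path, N8-C3 and N4-C2 are about equally far along.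

Now cross to the rival pairing and look at its two new bonds. N8-C2 has covered 19% of the way to its product bond order at the transition state of the substituted carbon at substituted nitrogen path, and N4-C3 has covered 25% of the way to its product bond order. As for where these saddle points stand on the road from the starting molecules to the rings, the transition state is early in both paths.

Next comes the question of height. Unless the sentence names something else, read every energy as electronic energy at ωB97M-V/def2-TZVP on geometries from B3LYP-D3(BJ)/def2-SVP in the gas phase and every barrier as measured from the separated molecules. With that convention in place, going from the substituted carbon at terminal nitrogen path to the substituted carbon at substituted nitrogen path lowers the barrier in electronic energy above the separated molecules at ωB97M-V/def2-TZVP//B3LYP-D3(BJ)/def2-SVP in the gas phase by 5.7 kcal/mol, from 19.7 kcal/mol to 14.0 kcal/mol. Setting the two paths side by side, the substituted carbon at substituted nitrogen path is favoured over the substituted carbon at terminal nitrogen path, of the paths computed.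

What separates the two transition states in their charges? Begin with what they share: the two paths are about the same in the charge on N8 and the charge on N4, all at the transition state. The two carbons of the former triple bond are the next place to look. The calculation has a charge of -0.16 e on C3 at the transition state of the substituted carbon at terminal nitrogen path beside a charge of -0.04 e on C2. Across the fork, the optimised structure carries a charge of 0.04 e on C2 at the transition state of the substituted carbon at substituted nitrogen path beside a charge of -0.21 e on C3.

Turning to the two rings at the ends of the paths, the reaction energy in electronic energy between the separate, relaxed molecules of the two sides at ωB97M-V/def2-TZVP//B3LYP-D3(BJ)/def2-SVP in the gas phase on the substituted carbon at terminal nitrogen path, -69.0 kcal/mol, is higher than that on the substituted carbon at substituted nitrogen path, -71.0 kcal/mol. One more pair of barriers completes the view: the barrier in electronic energy above the separated molecules at B3LYP-D3(BJ)/def2-SVP in the gas phase on the substituted carbon at terminal nitrogen path, 13.8 kcal/mol, is higher than that on the substituted carbon at substituted nitrogen path, 5.5 kcal/mol.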